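Start with the reactant as drawn, `C=C/C=C/COCC(=C)Cl`, and keep its labelled form beside you: `Cl[C:4](COC/[CH:7]=[CH:8]/[CH:6]=[CH2:5])=[CH2:2]`. C4 carries the chlorine, and its double bond runs to a methylene end, C2. C4 also carries a chain that passes through the ether oxygen to C7. And C7? It is one end of a diene, C7, C8, C6 and C5, with a methylene end at C5.

What has to change? Two bonds form, C5-C2 and C7-C4. C6-C8 rises to a double bond, while C5-C6, C8-C7 and C2-C4 each drop to a single bond. Now look at the product, `Cl[C@:4]12[CH2:2][CH2:5][CH:6]=[CH:8][C@@H:7]1COC2`, and count the rings. You find a six-membered carbon ring and a five-membered ring holding the oxygen, and the two share C4 and C7, with the chlorine on C4.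

Where do the structures come from? The saddle point, of trans shape, and the minima on both sides were optimised at B3LYP-D3(BJ)/def2-SVP in the gas phase. Every other level you meet here is a single point on those structures. So two questions are open. How high is the barrier at the level of the geometry, and what does each other level give for this step?

Unless something else is named, an energy here is an electronic energy at B3LYP-D3(BJ)/def2-SVP in the gas phase, and a barrier is counted from the reactant at its lowest located minimum. The calculation gives this step a 22.5 kcal/mol barrier in electronic energy above the reactant at its lowest located minimum at B3LYP-D3(BJ)/def2-SVP in the gas phase. Between the two sides, you have a -33.2 kcal/mol reaction energy in electronic energy between the separate, relaxed molecules of the two sides at B3LYP-D3(BJ)/def2-SVP in the gas phase.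

Now take the next level. Here the step has a 28.9 kcal/mol barrier in electronic energy above the reactant at its lowest located minimum at B3LYP/6-31G(d)//B3LYP-D3(BJ)/def2-SVP in the gas phase. For the two sides, the result is a -27.6 kcal/mol reaction energy in electronic energy between the separate, relaxed molecules of the two sides at B3LYP/6-31G(d)//B3LYP-D3(BJ)/def2-SVP in the gas phase. In electronic energy in the gas phase, the change from B3LYP-D3(BJ)/def2-SVP to B3LYP/6-31G(d)//B3LYP-D3(BJ)/def2-SVP raises the barrier, counted from the reactant at its lowest located minimum, by 6.4 kcal/mol.

What do you get at ωB97M-V/def2-TZVP? The step comes out with a 27.2 kcal/mol barrier in electronic energy above the reactant at its lowest located minimum at ωB97M-V/def2-TZVP//B3LYP-D3(BJ)/def2-SVP in the gas phase. The two sides stand at a -36.0 kcal/mol reaction energy in electronic energy between the separate, relaxed molecules of the two sides at ωB97M-V/def2-TZVP//B3LYP-D3(BJ)/def2-SVP in the gas phase. In electronic energy in the gas phase, the change from B3LYP-D3(BJ)/def2-SVP to ωB97M-V/def2-TZVP//B3LYP-D3(BJ)/def2-SVP raises the barrier, counted from the reactant at its lowest located minimum, by 4.7 kcal/mol.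

And at ωB97X-D/def2-TZVP? You read a 29.4 kcal/mol barrier in electronic energy above the reactant at its lowest located minimum at ωB97X-D/def2-TZVP//B3LYP-D3(BJ)/def2-SVP in the gas phase. The two sides are separated by a -33.7 kcal/mol reaction energy in electronic energy between the separate, relaxed molecules of the two sides at ωB97X-D/def2-TZVP//B3LYP-D3(BJ)/def2-SVP in the gas phase. In electronic energy in the gas phase, the change from B3LYP-D3(BJ)/def2-SVP to ωB97X-D/def2-TZVP//B3LYP-D3(BJ)/def2-SVP raises the barrier, counted from the reactant at its lowest located minimum, by 6.9 kcal/mol.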